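The azide `N#CC[N:5]=[N+:9]=[N-:6]` carries a cyanomethyl group on N5, the nitrogen at one end of its chain; N6 stands at the other end. The alkyne `[CH:2]#[C:4]Cc1cccc(OC)c1` carries a methylene with a methoxyphenyl ring on C4, and C2 at its end bears a hydrogen. The whole step as drawn is `N#CC[N:5]=[N+:9]=[N-:6].COc1cccc(C[C:4]#[CH:2])c1>>COc1cccc(C[c:4]2[n:5](CC#N)[n:9][n:6][cH:2]2)c1`. As drawn, from left to right, this step is a 1,3-dipolar cycloaddition of an azide to an alkyne. N5-C4 and N6-C2 form in it, and the product ring holds the cyanomethyl group and the arylmethyl group on neighbouring atoms.

What should such a pair cost? From the structures one would expect the substituents to matter only mildly. The forecaster reasoned that the cyano group should trim the barrier a little through the intervening methylene. The ring on the alkyne would act as a plain alkyl group behind its saturated carbon. The orientation drawn should carry a somewhat higher barrier than the alternative. The forecaster concluded that neither molecule was strongly activated. And the energy of the whole step? The forecaster argued that two new sigma bonds and a delocalised ring should make it strongly downhill.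

How high is the barrier in the calculation? The level is ωB97M-V/def2-TZVP//B3LYP-D3(BJ)/def2-SVP in the gas phase, the energies are given in electronic energy and a barrier is counted from the separated molecules, unless something else is named. The saddle point comes with a barrier of 15.5 kcal/mol at ωB97M-V/def2-TZVP//B3LYP-D3(BJ)/def2-SVP in the gas phase, in electronic energy, above the separated molecules. The blind forecast of 26.0 kcal/mol for the barrier in electronic energy above the separated molecules at ωB97M-V/def2-TZVP//B3LYP-D3(BJ)/def2-SVP in the gas phase lies 10.5 kcal/mol over the calculated value.

How far does that number move with the level? Keeping the structures of the saddle point and of the minima on both sides as B3LYP-D3(BJ)/def2-SVP gave them, the barrier in electronic energy above the separated molecules in the gas phase is 8.9 kcal/mol at B3LYP-D3(BJ)/def2-SVP, 16.5 kcal/mol at B3LYP/6-31G(d), 12.8 kcal/mol at PBE0-D3(BJ)/def2-TZVP, 13.1 kcal/mol at ωB97X-D/def2-SVP and 15.5 kcal/mol at ωB97M-V/def2-TZVP. First, with B3LYP-D3(BJ)/def2-SVP as the reference, B3LYP/6-31G(d)//B3LYP-D3(BJ)/def2-SVP gives a barrier, counted from the separated molecules, that is 7.6 kcal/mol higher, in electronic energy in the gas phase. Next, with B3LYP-D3(BJ)/def2-SVP as the reference, PBE0-D3(BJ)/def2-TZVP//B3LYP-D3(BJ)/def2-SVP gives a barrier, counted from the separated molecules, that is 3.9 kcal/mol higher, in electronic energy in the gas phase. Last, with B3LYP-D3(BJ)/def2-SVP as the reference, ωB97X-D/def2-SVP//B3LYP-D3(BJ)/def2-SVP gives a barrier, counted from the separated molecules, that is 4.2 kcal/mol higher, in electronic energy in the gas phase.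

Where does the step lead? The path has a -68.2 kcal/mol reaction energy at ωB97M-V/def2-TZVP//B3LYP-D3(BJ)/def2-SVP in the gas phase, in electronic energy, between the minima at the two ends of the path. The same path has a -68.1 kcal/mol reaction energy at B3LYP-D3(BJ)/def2-SVP in the gas phase, in electronic energy, between the minima at the two ends of the path. The two sides have a -78.1 kcal/mol reaction energy at ωB97M-V/def2-TZVP//B3LYP-D3(BJ)/def2-SVP in the gas phase, in electronic energy, between the separate, relaxed molecules of the two sides. The blind forecast of -62.0 kcal/mol for the reaction energy in electronic energy between the separate, relaxed molecules of the two sides at ωB97M-V/def2-TZVP//B3LYP-D3(BJ)/def2-SVP in the gas phase lies 16.1 kcal/mol over the calculated value.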